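Question: for the step `C=[CH:9][CH:1](N)[CH2:2][NH:7]C>>N[CH:1]=[CH2:2].C=[CH:9][NH:7]C`, how high is the barrier, what does the transition state look like, and how did a blind forecast fare on each item?

The forecaster's first thought was that one molecule should come apart into two through a single event on four centres. The forecaster reasoned that a shift over such a four-membered array should be electronically disfavoured, and that it would have to pay for two strong sigma bonds at once. The forecaster argued that the lone pair of the amino group on C1 could support the loosening bonds, and that the lone pair on N7 could engage C9 much as a nucleophile would add to an alkene carbon. These features were expected to soften the cost, and the barrier was still expected to be large. The forecaster judged that both products should be reasonably stable neutral molecules, so that the reaction should not cost much energy overall. The transition state would then be central. Both bonds to N7 were expected to be stretched to roughly the same generous distance. The forecaster thought that the breaking one would be a little longer than the forming one, since C2 would already be released while the lone pair engaged C9.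

The drawn structures say this much. In the reactant `C=[CH:9][CH:1](N)[CH2:2][NH:7]C`, C1 is bonded to C9 and to C2, and C2 carries N7. Between reactant and products N7-C9 forms, C1-C9 breaks and C2-N7 breaks, while C1-C2 rises to a double bond. The products are `N[CH:1]=[CH2:2]` and `C=[CH:9][NH:7]C`. The four reacting atoms C9, C1, C2 and N7 make up a ring of four atoms at the transition state.

The RGD1 data set reports no path followed from this saddle point at a DFT level; it assigned the saddle point to this reaction with a trained classifier. The saddle point and the energies are the set's: electronic energies at B3LYP-D3/TZVP in the gas phase, each side as the set optimised it, each molecule on its own. Ours, at B3LYP-D3(BJ)/def2-SVP on the set's geometries, are the bond orders (Wiberg, IAO basis) and the IAO charges.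

For the geometry of the four-membered ring the calculation gives 1.51 Å for N7-C9 and 2.21 Å for C1-C9 and 1.65 Å for C2-N7 at the transition state. The bond orders that go with these lengths include a bond order of 0.90 for N7-C9 and a bond order of 0.73 for C2-N7. On how far each bond to N7 has come: N7-C9 has made 77% of its change in bond order, and C2-N7 has made 28% of its change in bond order. The guess that C2 would already be released while N7 engaged C9 does not hold. C1-C9 has made 65% of its change in bond order. Over the whole set, on average the three forming and breaking bonds stand at 57% of their change in bond order, and the calculation gives a synchronicity of 0.75 at the transition state.

Now the energies. The calculation gives a barrier above the reactant that comes to 77.1 kcal/mol. For the balance between the two sides it gives a reaction energy that comes to 9.7 kcal/mol. For the back reaction it gives a reverse barrier above the separate products that comes to 67.4 kcal/mol.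

The verdicts come item by item. On the position of the saddle point: the blind forecast that the transition state would be central holds: this is a central transition state. On the new bond to nitrogen: the blind forecast of 1.95 Å for N7-C9 at the transition state is 0.44 Å longer than the calculated value. On the old bond to nitrogen: the forecast of 2.05 Å for C2-N7 is 0.40 Å longer than the calculated value. On the height: the blind forecast of 56.0 kcal/mol for the barrier lies 21.1 kcal/mol under the calculated value.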